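`[NH:7]=[CH2:5].C/[N:8]=[NH+:9]/[O-:4]`

Look at the ring of atoms in which the bonds change: at the saddle point the reacting atoms O4, N9, N8, N7 and C5 form a ring of five. You can trace it yourself in the labelled reaction, `[NH:7]=[CH2:5].C/[N:8]=[NH+:9]/[O-:4]>>C[N:8]1[NH:7][CH2:5][O:4][NH:9]1`. One partner is `[NH:7]=[CH2:5]`, a methylene end C5 joined by a double bond to N7. The other is `C/[N:8]=[NH+:9]/[O-:4]`, a chain of three atoms in which N8 bears a methyl group, N9 carries a hydrogen and a positive formal charge, and O4 carries a negative formal charge.

What has to happen for the product `C[N:8]1[NH:7][CH2:5][O:4][NH:9]1` to appear? Two bonds form: N8-N7 is a new bond, and C5-O4 is a new bond as well. The ends of the three-atom chain each take one end of the double bond. C5-N7 drops to a single bond, and N8-N9 drops to a single bond too. The formal charges on N9 and O4 are gone in the product as drawn.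

Now you need an energy, and an energy always belongs to a level. Here is the convention for everything that comes next: the level is B3LYP-D3(BJ)/def2-SVP in the gas phase and the energies are given in electronic energy, unless something else is named; a barrier is counted from the separated molecules. The saddle point and the minima on both sides of it were optimised at that level, and every other level named below is a single point on those geometries.

So what is open? How much does the barrier move when you keep the geometries and change the level? Which way does it move? And what does the dispersion term do?

Take the dispersion term to begin with: at B3LYP-D3(BJ)/def2-SVP, in electronic energy, the D3(BJ) dispersion term lowers the barrier, counted from the separated molecules, by 4.1 kcal/mol. Then change both functional and basis set, and you find that going from B3LYP-D3(BJ)/def2-SVP to M06-2X/def2-TZVP//B3LYP-D3(BJ)/def2-SVP, in electronic energy in the gas phase, raises the barrier, counted from the separated molecules, by 2.6 kcal/mol. For the remaining level, going from B3LYP-D3(BJ)/def2-SVP to ωB97M-V/def2-TZVP//B3LYP-D3(BJ)/def2-SVP, in electronic energy in the gas phase, raises the barrier, counted from the separated molecules, by 2.8 kcal/mol.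

How high, then, is the barrier itself at each of these levels? Here you have them side by side: on the geometries optimised at B3LYP-D3(BJ)/def2-SVP, the saddle point's and those of the minima on both sides, the barrier in electronic energy above the separated molecules in the gas phase comes to 20.8 kcal/mol at B3LYP-D3(BJ)/def2-SVP, 24.9 kcal/mol at B3LYP/def2-SVP, 23.4 kcal/mol at M06-2X/def2-TZVP and 23.6 kcal/mol at ωB97M-V/def2-TZVP.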